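Which groups sit on the reacting atoms of `C[C@@H:3](c1ccc(F)cc1)[CH2:7][O:4][CH:6]=[O:8]>>C[C:3](c1ccc(F)cc1)=[CH2:7].[O:4]=[CH:6][OH:8]`? C3 carries four groups: a methyl group, a benzene ring with a fluorine para to C3, the hydrogen H3, and the methylene carbon C7. C7 carries two hydrogens besides its bonds to C3 and O4. O4 is the single-bonded oxygen of the ester group, and it joins C7 to C6. C6 carries one hydrogen and the doubly bonded oxygen O8. The reactant `C[C@H](COC=O)c1ccc(F)cc1` is a formate ester.

As drawn, from left to right, this step is an ester pyrolysis (syn elimination of an acid from a carboxylic or carbonic ester).

What stands on the right of the arrow? The products are the alkene `[CH2:7]=[C:3](C)c1ccc(F)cc1` and formic acid `O=CO`. The one molecule has become two, and the ester group has gone with H3 into the acid.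

Which bonds form and which break? H3-O8 forms, between the hydrogen of C3 and the carbonyl oxygen of the ester group. H3-C3 breaks, and C7-O4 breaks.

Which bonds change their order as drawn? C3-C7 rises to a double bond, with the methylene end at C7 and the substituted end at C3. O4-C6 rises to a double bond, and C6-O8 drops to a single bond. O4, the single-bonded oxygen of the ester, is the carbonyl oxygen of the acid as drawn. O8, the carbonyl oxygen of the ester, is the hydroxyl oxygen of the acid and holds H3.

Which groups stay where they are? The methyl group and the fluorinated ring stay on C3, and the fluorine stays on its ring. The two hydrogens stay on C7, and the hydrogen of C6 stays on C6. In the alkene, C3 bears the methyl group, the ring and C7, and the configuration drawn at C3 in the reactant is gone.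

How are the reacting atoms linked at the saddle point? There they form a ring of six atoms, which runs through H3, C3, C7, O4, C6 and O8 and back to H3.

At B3LYP-D3(BJ)/def2-SVP in the gas phase: electronic energies, counted from the minimum at the reactant end of the path; a bond's progress is the share made of its change in Wiberg bond order between the path's two ends. The step has a barrier of 49.0 kcal/mol and a reaction energy of +7.3 kcal/mol. At the saddle point H3-O8 measures 1.33 Å (bond order 0.34), H3-C3 measures 1.29 Å (bond order 0.46) and C7-O4 measures 2.02 Å (bond order 0.37).

There the three forming and breaking bonds have come 51% of their way on the mean; in its class, 68 steps computed alike, the median is 53% and eight of ten lie between 50% and 55%: this step lies at the lower edge of that span, within a point of its end. Of these steps the half with a reaction energy of +9.2 kcal/mol or under has its saddle points at a median of 52%, the other half at 54%: 2 points apart, the less uphill half the less far along, but step by step the tie is weak (a correlation of +0.36 between reaction energy and progress; under +0.50): in this class the two halves do not part clearly; this step is of the less uphill half. Over 116 classes computed alike the classes' saddle points lie at a median of 27% in the most downhill third of the classes, by their median reaction energies (-107.7 kcal/mol to -31.9 kcal/mol), of 40% in the middle third and of 51% in the third at the uphill end (-6.0 kcal/mol to +37.8 kcal/mol); this step's class, at +9.2 kcal/mol, stands in the last third; for related steps textbooks know this direction, the more downhill the earlier the saddle point, as the Hammond postulate. A next step of this step's class has 3 points to allow for around the class's median: eight of ten or more of its steps keep within that.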